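Start with what sits on the reacting atoms in `Cl[C:3]#[N+:9][O-:6].CC[C:5]#[C:2]C(=O)OC>>CC[c:5]1[o:6][n:9][c:3](Cl)[c:2]1C(=O)OC`. The step drawn here, read from left to right, is a 1,3-dipolar cycloaddition of a nitrile oxide to an alkyne. What do you see in `[O-:6][N+:9]#[C:3]Cl`? A chlorine sits on C3, and a triple bond joins C3 to N9, which carries the positive charge; N9 is bonded to O6, which carries the negative charge. And in `CC[C:5]#[C:2]C(=O)OC`? The triple bond lies between C5 and C2: C5 bears an ethyl group, and C2 bears the methyl ester group through its carbonyl carbon. Which bonds must you draw? Two: C3-C2 forms between the carbon bearing chlorine and the carbon bearing the ester, and O6-C5 forms between the oxygen and the carbon bearing the ethyl group. What do you get? You get `CC[c:5]1[o:6][n:9][c:3](Cl)[c:2]1C(=O)OC`, a five-membered ring with no triple bond and no formal charge, in which C3-N9 and C2-C5 are now ring bonds, C3 bears the chlorine, C2 the ester and C5 the ethyl group. Both barriers are electronic energies in the gas phase, counted from the separated molecules, on geometries from B3LYP-D3(BJ)/def2-SVP. From B3LYP/def2-SVP to B3LYP-D3(BJ)/def2-SVP this step's barrier goes from 11.3 kcal/mol to 4.4 kcal/mol: by -6.9 kcal/mol. Of its class 138 steps are computed alike: for them that move has a median of -6.9 kcal/mol, and eight of ten lie between -8.5 kcal/mol and -5.2 kcal/mol: this step lies inside that span. An estimate for a next step of the class computed alike: its barrier at B3LYP/def2-SVP and the class's median on top, 1.7 kcal/mol either way, for the barrier at B3LYP-D3(BJ)/def2-SVP; eight of ten or more of the counted steps bear that out. Left as it stands, this step's 11.3 kcal/mol at B3LYP/def2-SVP lies 6.9 kcal/mol from its barrier at B3LYP-D3(BJ)/def2-SVP; the class's median added gives a sum of 4.4 kcal/mol, 0.0 kcal/mol away: within the allowance. This step belongs to the 138 steps counted.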